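As drawn, the reactant `C[C:9](/[N:5]=[CH:1]\N)=[C:8](C)C` is an open chain of four reacting atoms, C8, C9, N5 and C1. C8 bears two methyl groups and is joined to C9 by a double bond. C9 carries one methyl group and is singly bonded to N5. N5 is doubly bonded to C1, and C1 holds an amino group and one hydrogen. The product `C[C:9]1=[N:5][CH:1](N)[C:8]1(C)C` is a four-membered ring. To reach it, the bond C8-C1 forms, C9-C8 drops to a single bond, C9-N5 rises to a double bond, and C1-N5 drops to a single bond. No bond breaks outright, and the atoms that change partners form a ring of four atoms at the transition state.

From the structures alone, the forecaster reasoned that this is a four-electron ring closure that should pass through one transition state without an intermediate. The forecaster argued that the open chain would be stabilised by conjugation of its two double bonds and by the amino group on C1, and that the ring should give this up. It reasoned that the closure should therefore cost energy overall, so the transition state was expected to look like the ring. The forecaster thought that the twist of the two ends should interrupt conjugation before the new bond pays anything back, and that the cost of the reaction itself would come on top of this in the barrier.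

Two conventions come before the numbers. Throughout, energies are given in electronic energy at B3LYP-D3(BJ)/def2-SVP in the gas phase, unless something else is named, and a barrier is counted from the minimum at the reactant end of the path. In addition, the charges are IAO charges and the bond orders are of Wiberg's kind, in the IAO basis.

The path is followed through the distance between the two ends of the chain. At the start, the thing to look at is how C8 and C1 stand to each other: 2% into the stretch of the path in which the bonds change, the electronic energy at B3LYP-D3(BJ)/def2-SVP in the gas phase stands at 34.7 kcal/mol above the minimum at the reactant end of the path; C8-C1 is 2.59 Å long (bond order 0.08). The next question is where the top of the profile lies within this stretch, and here the transition state lies at 50% of the stretch of the path in which the bonds change. The new bond can be placed on the same scale: C8-C1 is half changed at 52% of that stretch. On the position of the saddle point, the blind forecast that the transition state would be late does not hold: judged by how far the bond changes have come, the transition state is central.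

At the top, the path's own level yields a 55.2 kcal/mol barrier in electronic energy above the minimum at the reactant end of the path at B3LYP-D3(BJ)/def2-SVP in the gas phase. A single-point energy on the same geometries returns a 54.8 kcal/mol barrier in electronic energy above the minimum at the reactant end of the path at ωB97M-V/def2-TZVP//B3LYP-D3(BJ)/def2-SVP in the gas phase. The blind forecast of 42.0 kcal/mol for the barrier in electronic energy above the minimum at the reactant end of the path at B3LYP-D3(BJ)/def2-SVP in the gas phase came out 13.2 kcal/mol too low.

What remains is the product end, where the ring is to be inspected once the bond changes are all but over: 99% into the stretch of the path in which the bonds change, the electronic energy at B3LYP-D3(BJ)/def2-SVP in the gas phase stands at 31.6 kcal/mol above the minimum at the reactant end of the path; C8-C1 is 1.71 Å long (bond order 0.88). As to the shape of the profile, the blind forecast that the path would run in one stage holds: the path has a single stage.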